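`CCC[CH2:1][OH:8].COC(=O)OC[CH:9]=[O:6]`

Groups on the reacting atoms: that is where I begin. C1 carries a propyl chain, the oxygen O8 and the hydrogen H1. O8 carries H8, and this makes the left partner a primary alcohol. C9 is an aldehyde carbon with a double bond to O6. Its neighbour is a methylene carbon, and that carbon bears a carbonate group through oxygen. The other end of the carbonate is a methyl group. I write the step down: `CCC[CH2:1][OH:8].COC(=O)OC[CH:9]=[O:6]>>CCC[CH:1]=[O:8].COC(=O)OC[CH2:9][OH:6]`. As drawn, from left to right, this step is an uncatalysed transfer of two hydrogens from an alcohol to a carbonyl group.

Now I list the changes. H1-C1 breaks and H1-C9 forms. O8-H8 breaks and H8-O6 forms. C1-O8 rises to a double bond. C9-O6 drops to a single bond. The carbonate group stays as drawn on both sides. Both hydrogens leave the left partner and arrive on the right one.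

From these structures alone the forecaster reasoned that with no metal nothing would polarize the carbonyl strongly. It expected the barrier to carry that cost. The forecaster reasoned that the two partners were nearly symmetric, so the transition state should be central. It reasoned that H8 would be the mobile hydrogen, so O8-H8 should change before H1-C9. The forecaster expected a single stage with no hidden intermediate.

Now I walk the path. Here the level is B3LYP-D3(BJ)/def2-SVP in the gas phase, energies are told in electronic energy and a barrier is measured from the complex of the two partners, save where something else is named. By bond order is meant the Wiberg bond order in the IAO basis. I watch H1 and H8. In the calculation, at 5% of the stretch of the path in which the bonds change, the electronic energy at B3LYP-D3(BJ)/def2-SVP in the gas phase is 9.6 kcal/mol above the complex of the two partners, with H1-C9 at 1.86 Å (bond order 0.07), H8-O6 at 1.68 Å (0.09), H1-C1 at 1.11 Å (0.87), O8-H8 at 0.98 Å (0.78).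

Where does the transition state lie? The transition state comes at 53% of the stretch of the path in which the bonds change.

Next I need the height of that saddle point. I write down a barrier of 31.1 kcal/mol at ωB97M-V/def2-TZVP//B3LYP-D3(BJ)/def2-SVP in the gas phase, in electronic energy, above the complex of the two partners. Beside it I set a barrier of 25.0 kcal/mol at B3LYP-D3(BJ)/def2-SVP in the gas phase, in electronic energy, above the complex of the two partners. The blind forecast of 31.0 kcal/mol for the barrier in electronic energy above the complex of the two partners at B3LYP-D3(BJ)/def2-SVP in the gas phase lies 6.0 kcal/mol over the calculated value.

How far have the forming and breaking bonds come there? The blind forecast that the transition state would be central holds: the four forming and breaking bonds have made 48% of their change in bond order at the transition state, on average: by that measure (under 40% early, over 60% late) it is central; where it lies on the way, in per cent of the stretch, is another measure.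

Do the bonds change together or one after the other? Along the path H1-C1 and O8-H8 change together. For H1-C9 and O8-H8 I want the midpoints. H1-C9 is half changed at 52% of the stretch of the path in which the bonds change, and O8-H8 is half changed at 54% of that stretch. Now the sequence of those two: the blind forecast that O8-H8 would change before H1-C9 along the path stays open: the calculation does not settle it. The forecast that the path would run in one stage holds: along the path the bonds change in one stage.

I go on to H1-C1 and O8-H8 and look at both again, with H1 and H8 now on their new atoms. In the computed path, at 99% of the stretch of the path in which the bonds change, the electronic energy at B3LYP-D3(BJ)/def2-SVP in the gas phase is 4.8 kcal/mol above the complex of the two partners, with H1-C9 at 1.10 Å (bond order 0.89), H8-O6 at 0.98 Å (0.76), H1-C1 at 1.88 Å (0.05), O8-H8 at 1.63 Å (0.11). From the point at 99% of that stretch the energy has 11.8 kcal/mol yet to fall to the minimum at the product end of the path. I record a reaction energy of -7.0 kcal/mol at B3LYP-D3(BJ)/def2-SVP in the gas phase, in electronic energy, between the minima at the two ends of the path.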